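`CC(C)=C1C[C@H]2[C@H](CC[C:7](C)=[O:2])[C@@]2(C)CC1=O.[IrH+:4]<-1<-2<-3<-45(<-[NH2:6]CC[N:5]5S(=O)(=O)C)<-[c-]5(C)[c]1([c]2([c]3(C)[c]54C)C)C>>CC(C)=C1C[C@H]2[C@H](CC[C@H:7](C)[OH:2])[C@@]2(C)CC1=O.[Ir+:4]<-1<-2<-3<-45([N:5](S(=O)(C)=O)CC[NH:6]5)<-[c]5(C)[c]1([c-]2(C)[c]3(C)[c]54C)C`

Start at the isopropylidene group on the cyclohexanone ring, pass to the fused cyclopropane, follow its side chain, and you reach the methyl ketone, with C7 bonded to O2. The metal sits in the second molecule, where Ir4 carries the hydride H4 and N6 carries the proton H6. At the start Ir4 holds pentamethylcyclopentadienyl and a mesylated ethylenediamine. Coordinates and energies come from OrbMol v2 (a neural network potential). A note on reading the picture: arrows in the drawing mark ligand atoms that lend electrons to the metal, and arrows from neighbouring carbons stand for one side-on hold. The charges drawn on the metal and on its ring cancel, and the complex is neutral. The two drawn molecules make up one complex at the start and at the end. The drawing shows a transfer of two hydrogens, one from iridium and one from nitrogen, to a carbonyl group. In the drawing C7-H4 and O2-H6 form while Ir4-H4 and N6-H6 break.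

The forecaster had the structures, the type of step, the method and a remark on the start, and no number. The forecaster took the hydride H4 as electron-rich, fed by the strongly donating ring on Ir4, and the proton H6 as fairly acidic, with the mesyl group pulling on the other arm of the chelate, and it pictured O2 already held by H6 with C7 sitting near H4. It took the transfer as concerted but uneven, the hydride moving first and the proton following as O2 gained charge. C7 looked like a plain methyl alkyl ketone carbon, moderately electrophilic and lightly hindered, and the distant cyclopropane and enone seemed to play almost no part. With the pair already held together and a strong hydrogen bond kept along the way, it expected a low barrier, though charge separation in the gas phase cost something. For the energy change it set the gain from the new bonds to C7 and O2 against the lost iridium-hydride bond and an unsaturated metal, eased by donation from N5 and N6 and by the alcohol staying hydrogen-bonded to N6, and it settled on a slightly uphill step. At the transition state it placed the hydride roughly midway but still nearer the metal.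

Now the calculation. At the transition state the hydride lies nearer to carbon than to the metal but still bridges both, and the proton is on the move. Follow the hydride first. Before the step Ir4-H4 is 1.60 Å, at the transition state 1.89 Å. The guess of 1.73 Å for Ir4-H4 in the transition structure lay 0.16 Å too short. C7-H4 passes from 1.24 Å in the transition state to 1.10 Å after the step. The guess for C7-H4 at the saddle point, 1.50 Å, lay 0.26 Å too long. Then the proton. N6-H6 passes from 1.02 Å before the step to 1.17 Å in the transition structure, and O2-H6 is 0.98 Å after the step. The saddle-point length of O2-H6 is left out, as the method fixes it less well. The angle N6-H6-O2 measures 166° at the saddle. In the ketone itself, O2-C7 is 1.22 Å before the step, 1.33 Å in the transition state and 1.42 Å after the step. Around the metal, Ir4-N6 is 2.09 Å in the transition state, against 2.15 Å before the step and 1.99 Å after the step, and Ir4-N5 is 2.12 Å before the step, 2.08 Å at the saddle point and 2.01 Å after the step.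

Then the energies. OrbMol v2 aims to copy ωB97M-V/def2-TZVPD, and a small network trained at this level on like steps corrected its electronic energies. Zero-point energy is missing from the electronic energies, and a hydrogen moves in this step. Barriers are counted from the starting form, as gas-phase electronic energy. This step has a 24.2 kcal/mol barrier. The barrier counts from a single arrangement and conformer of the partners, and a lower one is not ruled out. For the barrier the guess stood at 10.0 kcal/mol, 14.2 kcal/mol too low. Counted from the start, the final form is 3.6 kcal/mol higher. The forecast of 3.0 kcal/mol for the end minus the start ended up 0.6 kcal/mol too low. Just this step of the cycle was calculated.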